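Put yourself in the forecaster's seat, with nothing but two drawn molecules. The forecaster thought at once of a cycloaddition in which a four-carbon unit and a two-carbon unit close a ring. You can read the frame off the drawings yourself. Here partner A is `[CH2:2]=[CH:6][C:5](=[CH2:9])Cl`, which bears C2, C5, C6 and C9, and partner B is `CC(=O)/[CH:7]=[CH:8]/Cl`, which bears C7 and C8. C2-C8 forms and C9-C7 forms, and the product is a six-membered ring that carries an acetyl group on C7, a chlorine on C8 and a chlorine on C5.

What did the forecaster make of the two new bonds? The forecaster reasoned that the acetyl group would pull electron density out of the alkene and leave C8 as its poorest carbon. It reasoned, probably mistakenly, that the chlorine on C5 would put the largest share of the highest occupied orbital on C2; a chlorine in that position usually puts it on the neighbouring end, C9. The forecaster concluded that the contact between C2 and C8 should be the tighter one at the saddle point. The acetyl group on C7 was thought to keep C9 and C7 further apart there.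

And the barrier? The forecaster judged the pair to be moderately reactive, and it thought that both chlorines would dampen the reaction. With both contacts expected to be still long and the ring still open, the forecaster pictured a central transition state.

Now we turn to the optimised structure, and we begin with geometry. The reacting atoms form a ring of six atoms at the saddle point, endo, with the acetyl carbonyl of partner B s-cis to the reacting double bond beside it. How close have C2 and C8 come? The saddle point shows a C2-C8 distance of 2.13 Å at the transition state. The forecast of 2.22 Å for C2-C8 is 0.09 Å longer than the calculated value and counts as a hit. The other contact in the same structure is a C9-C7 distance of 2.40 Å. On this second distance, the forecast of 2.50 Å for C9-C7 is 0.10 Å longer than the calculated value and counts as a hit.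

Next you need the height of the climb, and you need to know how it is counted. A word on convention: what follows is electronic energy at ωB97M-V/def2-TZVP on geometries from B3LYP-D3(BJ)/def2-SVP in the gas phase wherever nothing else is named, with each barrier counted from the separated molecules. The calculation gives a barrier in electronic energy above the separated molecules at ωB97M-V/def2-TZVP//B3LYP-D3(BJ)/def2-SVP in the gas phase that comes to 17.3 kcal/mol. As for the height, the blind forecast of 20.5 kcal/mol for the barrier in electronic energy above the separated molecules at ωB97M-V/def2-TZVP//B3LYP-D3(BJ)/def2-SVP in the gas phase lies 3.2 kcal/mol over the calculated value.

One question is left: how far along does the saddle point stand? For that you look at bond orders, and by bond order is meant the Wiberg bond order in the IAO basis, by charge the IAO charge, at B3LYP-D3(BJ)/def2-SVP. Taking the two new bonds one at a time, C2-C8 has made 42% of its change in bond order at the transition state, and C9-C7 has made 28% of its change in bond order. On average the two forming bonds stand at 35% of their change in bond order. The blind forecast that the transition state would be central does not hold: this is an early transition state.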